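What is the barrier of the step `CS[C:5](=[S:9])[O:6][CH2:8][CH2:4]c1cccc(F)c1>>CS[C:5]([SH:9])=[O:6].Fc1cccc([CH:4]=[CH2:8])c1`, and how does its number depend on the starting point of the count and on the level of theory?

C5 carries a methylthio group, the sulfur S9 by a double bond and the oxygen O6 by a single bond. O6 is bonded to the methylene carbon C8, and C8 to C4, which holds H4 and a phenyl ring with a fluorine at the meta position. Three bonds are drawn to change: H4-S9 forms, while H4-C4 and C8-O6 break. C4-C8 rises to a double bond, O6-C5 rises to a double bond and C5-S9 drops to a single bond. In the transition state the reacting atoms form a ring of six atoms. As drawn, from left to right, this step is a Chugaev elimination.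

From these structures one would expect the large, polarizable sulfur to reach H4 with ease. The forecaster reasoned that the forming carbonyl and the conjugated alkene would already help at the transition state. It thought that the aryl ring would stabilise the developing double bond. The meta fluorine was thought to make the hydrogen slightly more acidic. The forecaster expected the methylthio group to make S9 a better acceptor of the hydrogen. For the overall energy, the forecaster reasoned that a stronger carbon-oxygen double bond and the aryl conjugation would nearly offset the bonds traded. It expected a step close to balance and slightly uphill.

Energies are given in electronic energy at ωB97M-V/def2-TZVP//B3LYP-D3(BJ)/def2-SVP in the gas phase, unless something else is named, and a barrier is counted from the reactant at its lowest located minimum. The calculation places the saddle point at a barrier of 44.1 kcal/mol in electronic energy above the reactant at its lowest located minimum at ωB97M-V/def2-TZVP//B3LYP-D3(BJ)/def2-SVP in the gas phase. The blind forecast of 36.0 kcal/mol for the barrier in electronic energy above the reactant at its lowest located minimum at ωB97M-V/def2-TZVP//B3LYP-D3(BJ)/def2-SVP in the gas phase lies 8.1 kcal/mol under the calculated value.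

Next comes the starting point of the count. The minimum at the end of the path is a starting point of its own. Counted from there, the saddle point stands at a barrier of 44.1 kcal/mol in electronic energy above the minimum at the reactant end of the path at ωB97M-V/def2-TZVP//B3LYP-D3(BJ)/def2-SVP in the gas phase.

Now the level of theory, on unchanged geometries. The barrier in electronic energy above the reactant at its lowest located minimum in the gas phase, always with the saddle point and the minima on both sides as optimised at B3LYP-D3(BJ)/def2-SVP, comes to 38.5 kcal/mol at B3LYP-D3(BJ)/def2-SVP, 44.6 kcal/mol at M06-2X/6-311+G(d,p), 45.6 kcal/mol at M06-2X/def2-TZVP and 44.1 kcal/mol at ωB97M-V/def2-TZVP. Two shifts belong beside these values. Going from B3LYP-D3(BJ)/def2-SVP to M06-2X/6-311+G(d,p)//B3LYP-D3(BJ)/def2-SVP, in electronic energy in the gas phase, raises the barrier, counted from the reactant at its lowest located minimum, by 6.1 kcal/mol. Going from B3LYP-D3(BJ)/def2-SVP to M06-2X/def2-TZVP//B3LYP-D3(BJ)/def2-SVP, in electronic energy in the gas phase, raises the barrier, counted from the reactant at its lowest located minimum, by 7.1 kcal/mol.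

Where does the step lead? The path ends with a 7.1 kcal/mol reaction energy in electronic energy between the minima at the two ends of the path at B3LYP-D3(BJ)/def2-SVP in the gas phase. The same path carries an 8.2 kcal/mol reaction energy in electronic energy between the minima at the two ends of the path at ωB97M-V/def2-TZVP//B3LYP-D3(BJ)/def2-SVP in the gas phase. Full separation brings a 12.4 kcal/mol reaction energy in electronic energy between the separate, relaxed molecules of the two sides at ωB97M-V/def2-TZVP//B3LYP-D3(BJ)/def2-SVP in the gas phase. The blind forecast of 4.0 kcal/mol for the reaction energy in electronic energy between the separate, relaxed molecules of the two sides at ωB97M-V/def2-TZVP//B3LYP-D3(BJ)/def2-SVP in the gas phase lies 8.4 kcal/mol under the calculated value.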